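What did the forecaster think on seeing `C[C@H]1C[N:2](CCN1C(=O)OC1(CC1)[C@H]1CCC[C@H](c2cccc(F)c2)N1S(=O)(=O)c1ccc(cc1)Cl)C(CO)(CO)C.[CH3:4][Br:6]>>C[C@H]1C[N@+:2](C(C)(CO)CO)([CH3:4])CCN1C(=O)OC1([C@H]2CCC[C@H](c3cccc(F)c3)N2S(=O)(=O)c2ccc(Cl)cc2)CC1.[Br-:6]`? It thought that two neutral partners would become a separated pair of charges.

The step is a substitution of halide by a tertiary amine.

Look at the labels with me. N2 is a ring nitrogen, and it carries a carbon bearing one methyl and two hydroxymethyl groups. C4 is the carbon of the bromomethane. So N2-C4 forms and C4-Br6 breaks.

How high would you put the barrier from the structures alone? The forecaster reasoned that only the molecule itself and the attraction between the two ions could ease that separation. It expected N2 to be a fairly good nucleophile. What about the other ring nitrogen? The forecaster thought that its carbamate would withdraw only weakly at that distance. Now look at the substituent on N2. The forecaster argued that this fully substituted carbon would make a fourth substituent at nitrogen costly.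

What might pay some of that back? The forecaster reasoned that the two hydroxyl groups could curl around toward the departing bromide and offer some stabilisation. It thought that the large substrate would also help accommodate the developing charge. The forecaster reasoned that attractive contacts between the two partners would offset part of that benefit. The forecaster judged the barrier by setting that cost against that help.

And the geometry at the saddle point? The forecaster expected C4-Br6 to be well stretched. It expected N2-C4 to be somewhat long for a normal bond because of that same substituent on N2.

Now you can open the calculation. The origin of geometries and energies is a neural network potential, OrbMol v2. For the energies, the measure is gas-phase electronic energy, from the partners' complex, unless said otherwise.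

How high is the climb? The calculation finds a barrier of 33.2 kcal/mol. The blind forecast of 20.0 kcal/mol for the barrier came out 13.2 kcal/mol too low. The barrier is that of a single initial conformer.

Now turn to the bonds themselves. Charges and Wiberg bond orders are from GFN2-xTB. The calculated structure carries a bond order of 0.39 for N2-C4 at the saddle and a bond order of 0.54 for C4-Br6.

How long is the bond that breaks? You can set C4-Br6 at 1.94 Å at the reactant end of the path beside C4-Br6 of length 2.48 Å in the transition structure. The guess of 2.50 Å for C4-Br6 ended up 0.02 Å too long.

What of the bond that forms? The optimised structures have an N2-C4 distance of 1.50 Å at the path's end and N2-C4 at 1.96 Å at the saddle point. The forecast of 2.08 Å for N2-C4 ended up 0.12 Å too long. The potential imitates ωB97M-V with def2-TZVPD.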